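Here is a step, `C[C:6]#[N+:5][S-:8].FC(F)(F)/[N:2]=[CH:7]/c1ccccc1>>C[C:6]1=[N:5][S:8][C@@H:7](c2ccccc2)[N:2]1C(F)(F)F`: which bonds have to be made and broken in it, and how far apart do its two reaction energies lie?

Two bonds have to be made, C6-N2 and S8-C7, and the drawing shows no bond that has to break outright. The step drawn here, read from left to right, is a 1,3-dipolar cycloaddition of a nitrile sulfide to an imine.

Let us take the left side of the arrow slowly. It holds two separate molecules. The nitrile sulfide `C[C:6]#[N+:5][S-:8]` reacts through the chain C6, N5, S8. C6 stands at one end, carries a methyl group and is triple-bonded to N5; N5, in the middle, bears a formal positive charge; S8, at the other end, bears a formal negative charge. The imine `FC(F)(F)/[N:2]=[CH:7]/c1ccccc1` reacts through its double bond between N2 and C7. N2 carries a trifluoromethyl group, and C7 carries a phenyl group and one hydrogen.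

The right side holds one molecule, `C[C:6]1=[N:5][S:8][C@@H:7](c2ccccc2)[N:2]1C(F)(F)F`, and it has no formal charges. Its ring has five members. The new bond C6-N2 joins the carbon end of the chain to the imine nitrogen, and the new bond S8-C7 joins the sulfur end to the imine carbon. N2-C7 drops to a single bond. C6-N5 is drawn triple on the left and double on the right. S8 has one bond on the left and two on the right. C7 is a stereocentre in the product, drawn as one configuration.

For both reaction energies the reactant side's energy is taken off the product side's: a difference between the separate, relaxed molecules of the two sides; throughout this class two molecules become one; the geometries, the harmonic frequencies and the energies all come from one level, B3LYP-D3(BJ)/def2-SVP in the gas phase; 298.15 K, every species an ideal gas at 1 atm. A correction of +16.5 kcal/mol leads from this step's reaction energy of -35.8 kcal/mol in electronic energy to -19.3 kcal/mol in free energy. The entropy term alone comes to +14.3 kcal/mol: the product is one molecule where two moved and turned freely, and that motion is now vibration; the remaining +2.2 kcal/mol of the correction comes from zero-point energy and thermal enthalpy. Leaving the class aside and counting all 22,021 computed steps in which two molecules become one, none larger than 28 non-hydrogen atoms, the middle one of the corrections is +18.1 kcal/mol; four in five stay between +16.1 kcal/mol and +19.7 kcal/mol; without a class to go by, the estimate is the electronic reaction energy plus 18.1 kcal/mol, give or take 2.0 kcal/mol. The margin is too narrow for some kinds of joining, though, whose correction is only about 15 kcal/mol. In this one class 69 steps are counted: median correction +17.5 kcal/mol, four fifths of them between +15.9 kcal/mol and +18.8 kcal/mol; this step's own correction lies inside that range. The reaction energy in free energy of a further step of this class is estimated by its electronic reaction energy plus 17.5 kcal/mol, the margin being 1.6 kcal/mol, that range's farthest reach from its median; neither margin says how accurate a reaction energy is at this level: each measures the spread of the correction. Here the rule by the count of molecules yields -17.7 kcal/mol and the calculation -19.3 kcal/mol: a gap of 1.6 kcal/mol, inside that rule's margin of 2.0 kcal/mol. The class's rule, worked likewise: -35.8 kcal/mol plus 17.5 kcal/mol gives -18.3 kcal/mol, 1.0 kcal/mol from the computed -19.3 kcal/mol, inside the class's margin of 1.6 kcal/mol; of the two the class's rule lands nearer.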